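The question is how far the forming bonds of this step have come at its saddle point, and where that places the step among its class and beside other classes. At the reactant end of the path, before any bond has started to change, the two molecules keep every bond as drawn: `FC(F)(F)[C:8]#[N+:3][S-:5].COC(=O)[C:2]#[C:4]C(F)(F)F>>COC(=O)[c:2]1[s:5][n:3][c:8](C(F)(F)F)[c:4]1C(F)(F)F`. The step drawn here, read from left to right, is a 1,3-dipolar cycloaddition of a nitrile sulfide to an alkyne.

The nitrile sulfide `FC(F)(F)[C:8]#[N+:3][S-:5]` brings a chain of three atoms, C8, N3 and S5. C8 and N3 are joined by a triple bond, N3 carries the formal positive charge, and S5, at the end of the chain, carries the formal negative charge. A trifluoromethyl group sits on C8, and N3 and S5 carry no substituent. The alkyne `COC(=O)[C:2]#[C:4]C(F)(F)F` has its triple bond between C2 and C4. C2 bears a methyl ester group, joined through the ester carbonyl carbon, and C4 bears a second trifluoromethyl group.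

Two bonds form in this step. The new bond C8-C4 joins the carbon end of the chain to the alkyne carbon with the trifluoromethyl group, and so links two carbons that each bear such a group. The new bond S5-C2 joins the sulfur end of the chain to the alkyne carbon with the ester group. No bond breaks. The order of C8-N3 goes down, and the order of C4-C2 goes down, each starting from a triple bond as drawn.

The product `COC(=O)[c:2]1[s:5][n:3][c:8](C(F)(F)F)[c:4]1C(F)(F)F` is a five-membered ring, and its ring atoms run C2, S5, N3, C8, C4 and back to C2. Sulfur and nitrogen stand next to each other in this ring. The ester group stands on the ring carbon bonded to sulfur. The two trifluoromethyl groups stand on the neighbouring ring carbons C4 and C8, and the ring nitrogen N3 lies between C8 and S5. All three substituents of the reactants remain in the product, each on the carbon that carried it at the start.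

A bond's progress is the share made of its change in Wiberg bond order from end to end of the path; the energies, electronic, in the gas phase, at B3LYP-D3(BJ)/def2-SVP, count from the complex of the two partners. 6.3 kcal/mol is the barrier, -87.8 kcal/mol the reaction energy. The saddle point in numbers: C8-C4 2.56 Å (bond order 0.15) and S5-C2 2.65 Å (bond order 0.20). On the mean the two forming bonds have come 14% of their way at the saddle point; the 205 steps of its class computed alike show a median of 18%, eight of ten between 16% and 20%: this step lies under the lower end of that span. Of these steps the half with a reaction energy of -75.4 kcal/mol or under has its saddle points at a median of 17%, the other half at 19%: in this class the bonds have come less far at the saddle points of the more downhill steps; this step is of the more downhill half. Its class beside two others computed alike, in the order of their median reaction energies; each gives that median and the median of how far the bonds have come at the saddle points: this step's own class, 205 steps: -75.4 kcal/mol, 18%; 174 steps of the kind a 6 pi electrocyclic ring closure: -22.7 kcal/mol, 40%; 90 steps of the kind a retro-Diels-Alder loss of an alkyne from a 7-oxanorbornadiene to a furan: +11.2 kcal/mol, 60%. On the same geometries the more reliable ωB97M-V/def2-TZVP gives this step a reaction energy of -98.3 kcal/mol. At ωB97M-V/def2-TZVP the median reaction energy for this step's class would be about -83 kcal/mol in place of -75.4 kcal/mol.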